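What has to happen to the bonds of the four-membered ring in `CO[C:4]1=[N:3][C@H:8](OC)[CH2:1]1>>CO[C:4](/[N:3]=[CH:8]/OC)=[CH2:1]`?

The bond that has to break is C1-C8. The bonds that change order are C1-C4 and N3-C8, each of which rises to a double bond, and C4-N3, which drops to a single bond. The step drawn here, read from left to right, is a four-electron ring opening of a 1-azetine.

Now look at what sits on each atom of the reactant. The ring holds four atoms, C1, C4, N3 and C8, and its one double bond joins C4 to N3. C4 carries a methoxy group and is bonded to C1 as well as to N3. C1 is the methylene carbon of the ring, with two hydrogens, and it is bonded to both C4 and C8. C8 carries a methoxy group and one hydrogen, and it is the one stereocentre of the molecule, drawn with a defined configuration. N3 has just its two ring neighbours. The two methoxy-bearing carbons therefore flank the nitrogen, and the bond that breaks, C1-C8, lies across the ring from the double bond between C4 and N3. No atom carries a formal charge.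

Reactant and product are isomers: no atom enters or leaves. What is new in the product is an open chain in the sequence C1, C4, N3, C8, with a terminal methylene on C4 and two double bonds flanking the single bond between C4 and N3. C8 is now a doubly bonded carbon bearing its hydrogen and methoxy group, and the structure is drawn with C4 and that methoxy group trans across N3-C8.

The geometries come from B3LYP-D3(BJ)/def2-SVP; the barriers, electronic energies in the gas phase, count from the reactant at its lowest located minimum. 24.2 kcal/mol at B3LYP-D3(BJ)/def2-SVP, 28.1 kcal/mol at ωB97M-V/def2-TZVP: this step's barrier moves by +3.9 kcal/mol between the two. Over 328 steps of the class, computed alike, that change has a median of +3.7 kcal/mol; its middle eight tenths run from +2.7 kcal/mol to +5.3 kcal/mol: this step lies inside that span. What to allow for on a next step of this class computed alike: 1.6 kcal/mol around the barrier at B3LYP-D3(BJ)/def2-SVP with the class's median added, as in eight of ten or more of these steps. On this step itself 24.2 kcal/mol with the median added gives 27.9 kcal/mol, 0.2 kcal/mol from the 28.1 kcal/mol at ωB97M-V/def2-TZVP: within that allowance.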